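`C[C:2](=[O:9])/[CH:6]=[CH:5]\[O:3][C:4](=O)C1CC1>>C/[C:2]([O:9][C:4](=O)C1CC1)=[CH:6]/[CH:5]=[O:3]`

`CC(=O)c1ccc([C:4](=O)[O:3]/[CH:5]=[CH:6]\[C:2](C)=[O:9])cc1>>CC(=O)c1ccc([C:4](=O)[O:9]/[C:2](C)=[CH:6]\[CH:5]=[O:3])cc1`

Taken from left to right as drawn, the one reaction is a 1,5-shift of an acyl group between the two oxygens of an enol ester of a 1,3-dicarbonyl compound and so is the other.

In both members the same chain of five atoms bears the change: O9, C2, C6, C5 and O3, with a methyl group on C2, and with the acyl carbon C4, which has its own carbonyl oxygen. On the left-hand side of the cyclopropyl member and of the 4-acetylphenyl member stands an enol ester: C2 is a ketone carbon double-bonded to O9, a double bond joins C6 and C5, and O3 on C5 holds the acyl group through C4. On the right-hand side of each stands an isomeric enol ester, with the acyl group on O9 and an aldehyde end at C5. The right-hand side has the new bond O9-C4, and O3-C4 is lost. C2-C6 rises to a double bond, and C5-O3 rises to a double bond. O9-C2 drops to a single bond, and C6-C5 drops to a single bond. The one group that is changed is the group on C4: a three-membered ring in the cyclopropyl member, a benzene ring in the 4-acetylphenyl member. C4 is an atom whose bonds change, and on both sides the group sits directly on it, with O3 as the neighbouring ester oxygen on the left-hand side and O9 on the right-hand side. The acetyl group of the 4-acetylphenyl member stands further off, para to C4 on the benzene ring.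

Both reaction energies are defined alike: the difference between the reactant and the product, each at its lowest located minimum, with the left-hand side subtracted; the four reaction energies are electronic energies, computed for the gas phase; lower means further towards the negative; at 1.0 kcal/mol or less apart, two reaction energies are too close to call; at neither level is a structure relaxed again: reactants and products stand as optimised at B3LYP-D3(BJ)/def2-SVP.

At B3LYP/def2-SVP, 3.2 kcal/mol is computed as the reaction energy of the cyclopropyl member, 4.6 kcal/mol as that of the 4-acetylphenyl member: a difference of 1.4 kcal/mol, and the cyclopropyl member lies lower.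

The cyclopropyl member's reaction energy at B3LYP-D3(BJ)/def2-SVP amounts to 2.9 kcal/mol, the 4-acetylphenyl member's to 3.5 kcal/mol; with a difference of 0.6 kcal/mol no lower member is named.

On paper, the 4-acetylphenyl member's reaction forwards and the cyclopropyl member's backwards add up to an exchange, whose energy is the 4-acetylphenyl member's reaction energy less the cyclopropyl member's.

As the level changes, the cyclopropyl member's reaction energy shifts by -0.3 kcal/mol, the 4-acetylphenyl member's by -1.1 kcal/mol; the difference reads +1.4 kcal/mol at B3LYP/def2-SVP and +0.6 kcal/mol at B3LYP-D3(BJ)/def2-SVP and so changes by 0.8 kcal/mol.

From 235 reactions of this class 311 pairs were formed and counted: by size, reaction energies shift by 0.6 kcal/mol in the median and differences change by 0.3 kcal/mol; eight in ten differences change by no more than 1.0 kcal/mol; a lower member can be named at B3LYP/def2-SVP in 104 pairs: at B3LYP-D3(BJ)/def2-SVP the same member is lower in 61, the other in 2, and the call is too close in 41; this pair is part of that count.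

If a further pair from the class is to be judged, the difference at B3LYP/def2-SVP is kept as the estimate at B3LYP-D3(BJ)/def2-SVP, with 1.0 kcal/mol either way covering eight cases out of ten; the ranking is kept in 61 of 104 ranked pairs; for a single reaction energy the median shift is 0.6 kcal/mol, two times the difference's 0.3 kcal/mol or more; the 1.0 kcal/mol reflects how the differences scatter, not how accurate either level is.

Carried over unchanged, this pair's difference would be off by 0.8 kcal/mol, within the 1.0 kcal/mol allowed; the cyclopropyl member lies lower at B3LYP/def2-SVP, while at B3LYP-D3(BJ)/def2-SVP no lower member can be named.

How often such an estimate holds was counted on some computed cases of the class; for further cases it may hold less often.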